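`[CH:8]#[N+:5][CH2-:1].c1ccc([C:3]#[CH:9])nc1`

The bonds to be made are C8-C9 and C1-C3, and none has to be broken outright, in `[CH:8]#[N+:5][CH2-:1].c1ccc([C:3]#[CH:9])nc1>>c1ccc([C:3]2=[CH:9][CH:8]=[N:5][CH2:1]2)nc1`. The step drawn here, read from left to right, is a 1,3-dipolar cycloaddition of a nitrile ylide to an alkyne.

What are the two molecules? The ylide, `[CH:8]#[N+:5][CH2-:1]`, is a chain of three heavy atoms: C8 carries one hydrogen and a triple bond to N5, N5 bears the formal positive charge, and C1 is a methylene end with the formal negative charge. The alkyne, `C#Cc1ccccn1`, is a pyridine with an ethynyl group on the ring carbon next to the ring nitrogen.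

What sits at the reacting atoms of the alkyne? C3 carries the pyridine ring, C9 carries a hydrogen, and a triple bond joins the two.

Which atom meets which? The methylene end C1 bonds to the ring-bearing C3, and C8 bonds to the terminal C9.

What is new in the product, `[CH:8]1=[N:5][CH2:1][C:3](c2ccccn2)=[CH:9]1`? A five-membered ring of C1, C3, C9, C8 and N5 has closed. Both triple bonds are now double bonds, one between C3 and C9 and one between C8 and N5, and the formal charges are gone.

Geometries from B3LYP-D3(BJ)/def2-SVP; on them electronic energies in the gas phase, barriers from the separated molecules. Between B3LYP-D3(BJ)/def2-SVP and B3LYP-D3(BJ)/def2-TZVP this step's barrier moves by +1.9 kcal/mol: from 3.2 kcal/mol to 5.1 kcal/mol. In its class 415 steps are computed alike, median move +1.6 kcal/mol; eight of ten are found in the span from +1.3 kcal/mol to +2.2 kcal/mol: this step lies inside that span. On a next step computed alike the B3LYP-D3(BJ)/def2-SVP barrier and the class's median together estimate the barrier that B3LYP-D3(BJ)/def2-TZVP would give, allowance 0.6 kcal/mol: it held in eight of ten or more of these steps. The bare distance between this step's two barriers is 1.9 kcal/mol; after the median is added the sum, 4.8 kcal/mol, stands 0.3 kcal/mol away, within the allowance. This step is itself among the 415 steps counted.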